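The forecaster could see the structures and the list of bonds that change, and it could see no energy, length or charge from the calculation. The step as drawn runs `Cc1ccc(C[CH2:2][C:3](=O)[CH:1]=[N+:4]=[N-:6])cc1>>Cc1ccc(C[CH2:2][CH:1]=[C:3]=O)cc1.[N:4]#[N:6]`. As drawn, from left to right, this step is a Wolff rearrangement.

Reading the left side as a chemist would, C3 is the carbonyl carbon. One neighbour is C1, which carries the diazo group through N4, and the other is the methylene carbon C2. C2 is bonded to a second methylene carbon, and that carbon is bonded to a benzene ring bearing a methyl group. Neither the ring nor its methyl group appears among the bonds that change. On the right side, C2 is bonded to C1, C3 keeps its oxygen, and N4 and N6 have left as dinitrogen. Comparing the two sides, C2-C1 forms, C2-C3 breaks, C1-N4 breaks, C3-C1 rises to a double bond and N4-N6 rises to a triple bond. So C2 has to travel from C3 over to C1, taking the rest of the chain with it.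

The forecaster judged that a primary alkyl carbon would migrate reasonably well. It reasoned that such a carbon would lack the push of an aryl group or a hydrogen. It expected the loss of dinitrogen to keep the barrier from climbing further. The forecaster inferred a figure for the barrier from those two points. For the geometry, the forecaster expected the alkyl shift to have barely started at the saddle point. The forecaster pictured C2 bridging C1 and C3 at that moment. The forming bond should still be long, and the breaking bond should be stretched slightly from a normal single bond. It reasoned that the slight migration and the energy released with dinitrogen should pull the saddle point toward the reactant side. The forecaster concluded that the transition state should be early.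

I read the structure of a saddle point before any energy, the way I read a spectrum before a yield. The optimised structure has a single imaginary frequency of 273i cm-1, and the path has a single stage.

Each bond can now be taken in turn. The new bond is C2-C1 at 1.52 Å at the product end of the path, and the saddle point has C2-C1 at 2.23 Å at the transition state. The forecast of 2.15 Å for C2-C1 was 0.08 Å too short, which counts as a hit.

The bond that C2 leaves starts as C2-C3 at 1.52 Å at the reactant end of the path, and the saddle point has C2-C3 at 1.59 Å at the transition state. The forecast of 1.62 Å for C2-C3 was 0.03 Å too long, which counts as a hit.

The link to the departing nitrogen comes next, with C1-N4 at 1.31 Å at the reactant end of the path and then C1-N4 at 2.19 Å at the transition state.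

Distances are only part of what a chemist wants here. Charges are IAO charges and bond orders are Wiberg bond orders in the IAO basis, at B3LYP-D3(BJ)/def2-SVP. How far has each bond come? The saddle point has C2-C1 with a bond order of 0.17 at the transition state, C2-C3 with a bond order of 0.81 and C1-N4 with a bond order of 0.22. Beside these stand C3-C1 with a bond order of 1.36 and N4-N6 with a bond order of 2.96. The leaving nitrogen has 0.26 e on N4 at the reactant end of the path and then 0.05 e on N4 at the transition state. The carbon it departs from has -0.29 e on C1 at the reactant end of the path and then -0.23 e on C1 at the transition state.

Put as progress, C2-C1 has made 17% of its change in bond order, C2-C3 has made 17% of its change in bond order and C1-N4 has made 84% of its change in bond order. The three forming and breaking bonds have made 39% of their change in bond order on average. Along the path C1-N4 changes before C2-C3, and along the path C2-C1 lags behind C1-N4. The motion across the saddle tells the same bonds apart: C1-N4 makes up 73% of the stretching of the three forming and breaking bonds in the imaginary mode, C2-C1 makes up 24% of the stretching of the three forming and breaking bonds in the imaginary mode and C2-C3 makes up 3% of the stretching of the three forming and breaking bonds in the imaginary mode. On the place of the saddle point along the path, the blind forecast that the transition state would be early holds: the saddle point is early.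

That leaves the energy. What follows is electronic energy at ωB97M-V/def2-TZVP on geometries from B3LYP-D3(BJ)/def2-SVP in the gas phase wherever nothing else is named, with each barrier counted from the minimum at the reactant end of the path. Across the whole step the calculation gives a reaction energy of -31.9 kcal/mol in electronic energy between the minima at the two ends of the path at ωB97M-V/def2-TZVP//B3LYP-D3(BJ)/def2-SVP in the gas phase.

A practical person also asks about the surroundings. Going from the gas phase to the SMD (solvation model based on density) continuum model of acetonitrile at B3LYP-D3(BJ)/def2-SVP, in electronic energy, moves the barrier, counted from the reactant at its lowest located minimum, by 0.4 kcal/mol, which counts as about the same. Going from the gas phase to the SMD (solvation model based on density) continuum model of toluene at B3LYP-D3(BJ)/def2-SVP, in electronic energy, moves the barrier, counted from the reactant at its lowest located minimum, by 0.9 kcal/mol, which counts as about the same.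

For the climb itself, keeping the structures of the saddle point and of the minima on both sides as B3LYP-D3(BJ)/def2-SVP gave them, the barrier in electronic energy above the minimum at the reactant end of the path in the gas phase is 43.0 kcal/mol at B3LYP-D3(BJ)/def2-SVP, 39.9 kcal/mol at B3LYP-D3(BJ)/6-31G(d), 35.5 kcal/mol at M06-2X/6-311+G(d,p), 36.6 kcal/mol at M06-2X/def2-TZVP and 32.6 kcal/mol at ωB97M-V/def2-TZVP. The blind forecast of 28.0 kcal/mol for the barrier in electronic energy above the minimum at the reactant end of the path at ωB97M-V/def2-TZVP//B3LYP-D3(BJ)/def2-SVP in the gas phase was 4.6 kcal/mol too low.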